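Which bonds change in the following step, what does each reacting atom bear at its end, and how high is the barrier? In `C[C:6]#[C:2]C.c1ccc2c(c1)O[B:5]([Cl:3])O2>>C/[C:6](=[C:2](\C)[Cl:3])[B:5]1Oc2ccccc2O1`, each of the two alkyne carbons, C6 and C2, carries one methyl group, and the triple bond joins them. The alkyne is the same at both ends as drawn, and the labels name C6 as the carbon that takes boron. The second molecule is `[Cl:3][B:5]1Oc2ccccc2O1`, where B5 carries Cl3 and two oxygen atoms. B5 and these two oxygens belong to a five-membered ring that is fused to a benzene ring. The step drawn here, read from left to right, is a haloboration of an alkyne, boron and the halogen adding to one side over four centres. The B5-Cl3 bond breaks, while the C6-B5 bond forms and the C2-Cl3 bond forms. C6-C2 drops from a triple bond to a double bond. In `C/[C:2]([Cl:3])=[C:6](\C)[B:5]1Oc2ccccc2O1`, the boron ring stands on C6 and the chlorine on C2, each beside a methyl group, with B5 and Cl3 on the same side of the double bond and the two methyl groups on the other. Electronic energies in the gas phase, barriers from the separated molecules; both levels on geometries from B3LYP-D3(BJ)/def2-SVP. This step's barrier is 29.5 kcal/mol at M06-2X/def2-TZVP and 25.6 kcal/mol at ωB97M-V/def2-TZVP: it moves by -3.9 kcal/mol. Eight of ten of the 53 steps of its class computed alike show a move between -3.1 kcal/mol and -1.9 kcal/mol, with a median of -2.4 kcal/mol: this step lies under the lower end of that span. To estimate the barrier at ωB97M-V/def2-TZVP of a next step computed alike, take its barrier at M06-2X/def2-TZVP, add the median of the class and keep 0.7 kcal/mol as allowance; eight of ten or more of the counted steps lay inside. This step's own barriers, 29.5 kcal/mol at M06-2X/def2-TZVP and 25.6 kcal/mol at ωB97M-V/def2-TZVP, differ by 3.9 kcal/mol; the sum with the median, 27.1 kcal/mol, is 1.5 kcal/mol off, outside the allowance. This step is one of the 53 steps counted.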